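Read the left side of `C/[N:7]=[CH:2]\C.O[CH2:8][CH3:3]>>O[CH:8]=[CH2:3].C[NH:7][CH2:2]C` group by group: the imine carbon C2 carries a methyl group and one hydrogen, the imine nitrogen N7 carries a methyl group, C8 of ethanol carries the hydroxyl group, and C3 is the methyl end of ethanol.

What changes in this step is this: a carbon-hydrogen bond forms, a hydrogen-nitrogen bond forms, two carbon-hydrogen bonds break, a carbon-carbon single bond becomes a double bond and a carbon-nitrogen double bond becomes a single bond; the class of this step holds steps that start from two molecules, taken from a public data set and computed anew, that share one pattern of such changes with it. For the class it counts which bonds change and which of them share an atom, nothing else in the molecules; no member has more than 9 non-hydrogen atoms.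

One molecule, `C/[CH:2]=[N:7]\C`, is an imine, with C2 and N7 joined by a double bond. The other, `[CH3:3][CH2:8]O`, is ethanol, a saturated alcohol of two carbons in which C8 holds two hydrogens, H8 among them, and C3 holds three, H3 among them. The two hydrogens that change partner come from neighbouring carbons of the alcohol and go to the two atoms of the imine double bond. On the carbon that bears oxygen, C8-H8 breaks, and H8-C2 forms at the imine carbon. On the methyl end, C3-H3 breaks, and H3-N7 forms at the imine nitrogen. C8-C3 rises to a double bond, and C2-N7 drops to a single bond. At the saddle point the reacting atoms form a ring of six atoms, running C2, H8, C8, C3, H3, N7. The products are the enol ethenol, `C=CO`, with the hydroxyl group now on a carbon of the new double bond, and the secondary amine `C[CH2:2][NH:7]C`, whose nitrogen N7 now bears a hydrogen as well as its methyl group and C2.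

The two barriers told here count from the separated molecules; in this class two molecules meet at the saddle point; all at B3LYP-D3(BJ)/def2-SVP, geometries and harmonic frequencies too, as ideal gases at 298.15 K and 1 atm each. To reach a free energy of activation the electronic barrier is corrected for zero-point energy, for thermal enthalpy and, through minus the temperature times its change, for entropy. This step's barrier: 42.2 kcal/mol in electronic energy, 51.7 kcal/mol in free energy; the correction is +9.5 kcal/mol. +13.6 kcal/mol is the entropy term by itself: where two molecules moved and turned freely, one unit does so at the saddle point, and the rest has become vibration. +8.6 kcal/mol is the median correction over 43 of the class's steps, and +7.4 kcal/mol to +9.4 kcal/mol holds four in five of them; the step told here lies over that range. An estimate for a further step of the class: its electronic barrier and 8.6 kcal/mol on top, give or take 1.2 kcal/mol; at least four counted steps in five bear that out. The rule's answer for this step is 50.8 kcal/mol, the calculated barrier 51.7 kcal/mol; they part by 0.9 kcal/mol: inside the margin; the margin is the greater distance from the median to an end of the range, so a step past the end nearer the median may still fall inside it. B3LYP-D3(BJ)/def2-SVP puts this step's electronic barrier too low: on the same geometries ωB97M-V/def2-TZVP gives 51.5 kcal/mol.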